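Two bonds change in `C(Nc1cc[n:2]c2c1ncc(-c1cn(nc1)C)c2)(Nc1ccccc1)=O.C=C[CH2:7][Br:8]>>N(c1ccccc1)C(=O)Nc1cc[n+:2]([CH2:7]C=C)c2c1ncc(-c1cnn(C)c1)c2.[Br-:8]`: N2-C7 forms and C7-Br8 breaks. In the substrate N2 is a ring nitrogen with nothing attached beyond its two ring neighbours. C7 is the methylene carbon of the allyl bromide, bonded to Br8 and to the vinyl group. The substrate holds other nitrogens as well, and the drawn product places the allyl group on N2, which carries a formal positive charge there, with Br8 as a separate bromide anion.

In kind, the step is a substitution of halide by the ring nitrogen of a pyridine-type ring.

How high is the barrier of this step? Is it one number, or does the number depend on the kind of energy quoted and on the place the count begins?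

To fix terms: gas-phase electronic energy is meant, measured from the isolated molecules, except where stated. A neural network potential named OrbMol v2 gave energies and geometries. The step has a barrier of 21.0 kcal/mol above the separate molecules, in electronic energy. The barrier comes from one initial conformer.

Free energy is the next kind to place, with a special handling of soft vibrations. In the treatment of low modes after Grimme, each vibration's entropy lies between that of a harmonic oscillator and that of a free rotor, the softer the vibration the closer to the rotor, while zero-point energy and enthalpy stay harmonic. With that handling the step has a barrier of 35.4 kcal/mol above the separate molecules, in free energy (low modes treated after Grimme, 1 atm and 298 K). The barrier measured from the isolated molecules climbs by 14.4 kcal/mol when free energy takes the place of electronic energy.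

From where is the barrier counted? The substrate and the allyl bromide can be taken as separate molecules, as above, or as one pair held together. For that pair the step has a barrier of 27.9 kcal/mol above the complex of both partners, in electronic energy. From the complex of both partners the electronic barrier is 6.9 kcal/mol higher than from the separate molecules. Turning to the other kind of energy, the same pair has a barrier of 29.6 kcal/mol above the partners' complex, in free energy. The potential mimics ωB97M-V in def2-TZVPD.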